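`C[CH:4](C)[C:5](N)(O)[CH:8]=O`

Start with the bonds, and let the labels guide you. C8-H4 forms. C4-H4 breaks, and C5-C8 breaks. C5-C4 rises to a double bond. Written out in full, the step is `C[CH:4](C)[C:5](N)(O)[CH:8]=O>>C[C:4](C)=[C:5](N)O.O=[CH2:8]`.

What do you see in the starting molecule `C[CH:4](C)[C:5](N)(O)[CH:8]=O`? C5 carries an amino group, a hydroxyl group and the aldehyde carbon C8. Its neighbour C4 carries two methyl groups and the hydrogen H4. So H4 has to travel from C4 to C8, past C5, while C8 lets go of C5. What leaves? C8 departs with its oxygen, its own hydrogen and the newly arrived H4 as `C=O`. What stays? The alkene `C[C:4](C)=[C:5](N)O`, still bearing the amino and hydroxyl groups on C5.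

Which atoms take part at the saddle point? C4, H4, C8 and C5, and there they form a ring of four atoms.

Now you can put the questions. How high is the barrier for this step? How many kilocalories lie between the two ends of the path? And how far does each number depend on the level that is named beside it? Before any energy, fix the convention: the level is B3LYP-D3(BJ)/def2-SVP in the gas phase and the energies are given in electronic energy, unless something else is named; a barrier is counted from the minimum at the reactant end of the path.

At the geometry's own level the climb comes out as a 59.4 kcal/mol barrier in electronic energy above the minimum at the reactant end of the path at B3LYP-D3(BJ)/def2-SVP in the gas phase. For the two ends, the same calculation has a 19.2 kcal/mol reaction energy in electronic energy between the minima at the two ends of the path at B3LYP-D3(BJ)/def2-SVP in the gas phase.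

Take the closest name next. A single point yields a 59.6 kcal/mol barrier in electronic energy above the minimum at the reactant end of the path at B3LYP/def2-SVP//B3LYP-D3(BJ)/def2-SVP in the gas phase. Set against the starting value, in electronic energy in the gas phase, the change from B3LYP-D3(BJ)/def2-SVP to B3LYP/def2-SVP//B3LYP-D3(BJ)/def2-SVP moves the barrier, counted from the minimum at the reactant end of the path, by 0.1 kcal/mol, which counts as about the same. The two ends are separated by a 19.7 kcal/mol reaction energy in electronic energy between the minima at the two ends of the path at B3LYP/def2-SVP//B3LYP-D3(BJ)/def2-SVP in the gas phase.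

What about the next name? Here you find a 63.7 kcal/mol barrier in electronic energy above the minimum at the reactant end of the path at M06-2X/def2-TZVP//B3LYP-D3(BJ)/def2-SVP in the gas phase. As for the shift, in electronic energy in the gas phase, the change from B3LYP-D3(BJ)/def2-SVP to M06-2X/def2-TZVP//B3LYP-D3(BJ)/def2-SVP raises the barrier, counted from the minimum at the reactant end of the path, by 4.2 kcal/mol. Alongside it stands a 23.8 kcal/mol reaction energy in electronic energy between the minima at the two ends of the path at M06-2X/def2-TZVP//B3LYP-D3(BJ)/def2-SVP in the gas phase.

One name remains. It brings a 63.4 kcal/mol barrier in electronic energy above the minimum at the reactant end of the path at ωB97M-V/def2-TZVP//B3LYP-D3(BJ)/def2-SVP in the gas phase, and with it a 25.3 kcal/mol reaction energy in electronic energy between the minima at the two ends of the path at ωB97M-V/def2-TZVP//B3LYP-D3(BJ)/def2-SVP in the gas phase. For the shift, in electronic energy in the gas phase, the change from B3LYP-D3(BJ)/def2-SVP to ωB97M-V/def2-TZVP//B3LYP-D3(BJ)/def2-SVP raises the barrier, counted from the minimum at the reactant end of the path, by 3.9 kcal/mol.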